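A: Start with the drawing: `O=[c:3]1[o:6][c:2](-c2ccc(F)o2)[n:1][s:9]1>>O=[C:3]=[O:6].Fc1ccc([C:2]#[N+:1][S-:9])o1`. C2 carries the fluorofuran ring and sits between N1 and O6. C3 carries the carbonyl oxygen and sits between O6 and S9. S9 is joined to N1, which closes the ring.

B: What is the step, then?

A: As drawn, from left to right, this step is a loss of carbon dioxide from a 1,3,4-oxathiazol-2-one to a nitrile sulfide.

B: Which bonds go?

A: C2-O6 breaks and S9-C3 breaks. C3-O6 rises to a double bond in carbon dioxide, while C2, N1 and S9 stay joined in the nitrile sulfide, where C2-N1 rises to a triple bond.

B: What would one expect from the structures alone?

A: The forecaster reasoned that both bonds should go in one motion with no charged intermediate. It argued that the carbonyl should already polarize the bonds on C3. It judged that conjugation with the fluorofuryl group should ease the barrier slightly. It expected the barrier to be thermally accessible but not easy.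

B: And the energy of the two sides?

A: The forecaster argued that forming carbon dioxide should release a great deal of bonding energy. It reasoned that the nitrile sulfide should be a high-energy species with a weak nitrogen-sulfur linkage and charge separation. It concluded that the two effects should nearly cancel and that the product side should end uphill.

B: How high is the saddle point?

A: Barriers are counted from the reactant at its lowest located minimum; unless something else is named they are given in electronic energy, in the gas phase, at ωB97M-V/def2-TZVP//B3LYP-D3(BJ)/def2-SVP. The calculation gives a 42.4 kcal/mol barrier in electronic energy above the reactant at its lowest located minimum at ωB97M-V/def2-TZVP//B3LYP-D3(BJ)/def2-SVP in the gas phase. The blind forecast of 33.0 kcal/mol for the barrier in electronic energy above the reactant at its lowest located minimum at ωB97M-V/def2-TZVP//B3LYP-D3(BJ)/def2-SVP in the gas phase lies 9.4 kcal/mol under the calculated value.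

B: That is the bare electronic energy. What comes next?

A: Zero-point energy comes next: the energy of vibration that a molecule keeps even in its lowest state. With that term in place, the calculation arrives at a 40.2 kcal/mol barrier in electronic energy with zero-point energy above the reactant at its lowest located minimum at ωB97M-V/def2-TZVP//B3LYP-D3(BJ)/def2-SVP in the gas phase.

B: Enthalpy?

A: For enthalpy there stands a 40.7 kcal/mol barrier in enthalpy above the reactant at its lowest located minimum at ωB97M-V/def2-TZVP//B3LYP-D3(BJ)/def2-SVP in the gas phase.

B: And free energy?

A: The harmonic treatment yields a 38.1 kcal/mol barrier in free energy (harmonic, 1 atm) above the reactant at its lowest located minimum at ωB97M-V/def2-TZVP//B3LYP-D3(BJ)/def2-SVP in the gas phase. The low modes bring their own figure, a 39.1 kcal/mol barrier in free energy (low modes after Grimme, 1 atm) above the reactant at its lowest located minimum at ωB97M-V/def2-TZVP//B3LYP-D3(BJ)/def2-SVP in the gas phase.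

B: What of the standard state?

A: The harmonic route then shows a 38.1 kcal/mol barrier in free energy (harmonic, 1 M) above the reactant at its lowest located minimum at ωB97M-V/def2-TZVP//B3LYP-D3(BJ)/def2-SVP in the gas phase. The route with the low modes shows a 39.1 kcal/mol barrier in free energy (low modes after Grimme, 1 M) above the reactant at its lowest located minimum at ωB97M-V/def2-TZVP//B3LYP-D3(BJ)/def2-SVP in the gas phase.

B: Back to electronic energy: where else can the count start?

A: The end of the path is a starting point of its own, and there we have a 42.4 kcal/mol barrier in electronic energy above the minimum at the reactant end of the path at ωB97M-V/def2-TZVP//B3LYP-D3(BJ)/def2-SVP in the gas phase.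

B: Where does the step lead?

A: The step ends on a reaction energy in electronic energy between the minima at the two ends of the path at ωB97M-V/def2-TZVP//B3LYP-D3(BJ)/def2-SVP in the gas phase that comes to 17.9 kcal/mol. The same path also shows a reaction energy in electronic energy between the minima at the two ends of the path at B3LYP-D3(BJ)/def2-SVP in the gas phase that comes to 7.6 kcal/mol. The two sides show a reaction energy in electronic energy between the separate, relaxed molecules of the two sides at ωB97M-V/def2-TZVP//B3LYP-D3(BJ)/def2-SVP in the gas phase that comes to 22.1 kcal/mol. The blind forecast of 6.0 kcal/mol for the reaction energy in electronic energy between the separate, relaxed molecules of the two sides at ωB97M-V/def2-TZVP//B3LYP-D3(BJ)/def2-SVP in the gas phase lies 16.1 kcal/mol under the calculated value.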